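At the reacting atoms of `C/[CH:1]=[N+:9](/C)[O-:4]`, C1 carries a methyl group and a hydrogen, N9 carries a methyl group, and O4 carries nothing further; `FC(F)(F)OC[C:8]#[CH:7]` has a hydrogen on C7 and, on C8, a methylene that leads through an oxygen to a trifluoromethyl group. On the product side stands `C[C@H:1]1[N:9](C)[O:4][C:8](COC(F)(F)F)=[CH:7]1`.

As drawn, from left to right, this step is a 1,3-dipolar cycloaddition of a nitrone to an alkyne.

In the nitrone, C1 and N9 share a double bond, N9 has a formal plus charge, and O4, bonded to N9, has a formal minus charge. The alkyne is terminal: C7 and C8 share a triple bond, and C7 is the end of the chain. The product is one neutral molecule with a ring of five atoms, running C1, N9, O4, C8, C7 and back to C1. New on the product side are C1-C7, which joins C1 to the terminal carbon, and O4-C8, which puts the oxygen on the carbon bearing the methylene. C1-N9 drops to a single bond, and C7-C8 is drawn as a double bond, the one double bond in the ring. No drawn bond is gone outright; what is gone is the pair of formal charges on N9 and O4. In the product, C1 is a stereocentre, bonded to its methyl group, its hydrogen, N9 and C7, and it is drawn as one enantiomer.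

Electronic energies in the gas phase are used throughout; a reaction energy is the difference between the separate, relaxed molecules of the two sides; one set of geometries, optimised at B3LYP-D3(BJ)/def2-SVP, serves both levels. The reaction energy of this step is -48.8 kcal/mol at M06-2X/def2-TZVP, -51.5 kcal/mol at ωB97M-V/def2-TZVP: a shift of -2.7 kcal/mol. Over 416 counted steps of this class, the median shift is -2.8 kcal/mol, with eight of ten between -3.7 kcal/mol and -1.9 kcal/mol; this step, one of those counted, lies inside that span. Given a further step of the class, its reaction energy at M06-2X/def2-TZVP less 2.8 kcal/mol stands for the one at ωB97M-V/def2-TZVP; the margin is 0.9 kcal/mol, that span's farthest reach from its median; such a margin covers the move from one level to the other and says nothing of the error left at the second. For this step the rule yields -48.8 kcal/mol less 2.8 kcal/mol, that is -51.6 kcal/mol, against -51.5 kcal/mol at ωB97M-V/def2-TZVP; the difference, 0.1 kcal/mol, is inside the margin.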